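The forecaster had this in front of it and nothing more: `Br/[CH:2]=[CH:3]/[CH:7]=[CH2:8].O=C1C=C(Br)C(=O)[CH:6]=[CH:1]1>>O=C1C=C(Br)C(=O)[C@H:6]2[CH2:8][CH:7]=[CH:3][C@H:2](Br)[C@@H:1]12`. It thought that the ring with the two carbonyl groups should be a strong acceptor, and it thought that the pairing should be well matched. As drawn, from left to right, this step is a Diels-Alder reaction. Partner A is `[CH2:8]=[CH:7]/[CH:3]=[CH:2]/Br`, which bears C2, C3, C7 and C8, and partner B is `O=C1[CH:1]=[CH:6]C(=O)C(Br)=C1`, which bears C1 and C6.

I read the drawing before anything else. Two bonds form, C8-C6 and C2-C1, and a new six-membered ring closes. C6-C1 drops to a single bond. C8-C7 and C3-C2 drop to single bonds, and C7-C3 rises to a double bond. One bromine sits on C2, and C8 is a methylene end. The other bromine sits on partner B, on the ring double bond that stays. That is the whole inventory, and I fix it here.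

Now I follow the forecast, and I take the height of the barrier to begin with. The forecaster reasoned that the bromine on C2 should dampen the electron richness of partner A. It expected that bromine to push the barrier up slightly. The forecaster reasoned that the bromine on partner B should enhance its acceptor character. It expected that bromine to pull the barrier down a little. The forecaster judged that the two effects should net out to one figure.

Next come the lengths of the forming bonds. The forecaster reasoned that the bromine on C2 should polarise partner A. It expected C8 to be the more nucleophilic end. It expected C8-C6 to be the more advanced bond. It expected C2-C1 to stay the longer of the two.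

The last question is the look of the transition state. The forecaster reasoned that both forming bonds should still be long. It expected the reactant pi systems to be only modestly distorted, and it expected the product ring to be far from closed. The forecaster concluded that the transition state should be early.

That closes the forecast, and I open the calculation. Barriers are counted from the separated molecules; unless something else is named they are given in electronic energy with zero-point energy, in the gas phase, at ωB97M-V/def2-TZVP//B3LYP-D3(BJ)/def2-SVP. I begin with the orbitals of the separate molecules. Here I find the HOMO of partner A at -6.5 eV at B3LYP-D3(BJ)/def2-SVP and the LUMO of partner B at -3.9 eV at B3LYP-D3(BJ)/def2-SVP. The gap from the HOMO of partner A to the LUMO of partner B at B3LYP-D3(BJ)/def2-SVP, 2.6 eV, is smaller than the gap from the HOMO of partner B to the LUMO of partner A at B3LYP-D3(BJ)/def2-SVP, 6.4 eV.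

I move on to the cost of reaching the saddle point. The calculation shows an electronic distortion energy of partner A of 20.5 kcal/mol at B3LYP-D3(BJ)/def2-SVP in the gas phase. Partner B comes with an electronic distortion energy of partner B of 10.4 kcal/mol at B3LYP-D3(BJ)/def2-SVP in the gas phase. Beside these two stands an electronic interaction energy of -20.8 kcal/mol between the two distorted partners at the transition state at B3LYP-D3(BJ)/def2-SVP in the gas phase.

Now the barrier itself, and I commit to the full series of levels. Keeping the structures of the saddle point and of the minima on both sides as B3LYP-D3(BJ)/def2-SVP gave them, the barrier in electronic energy with zero-point energy above the separated molecules in the gas phase is 11.6 kcal/mol at B3LYP-D3(BJ)/def2-SVP, 14.9 kcal/mol at M06-2X/6-31G(d), 9.7 kcal/mol at PBE0-D3(BJ)/def2-SVP, 20.3 kcal/mol at ωB97X-D/def2-TZVP and 18.8 kcal/mol at ωB97M-V/def2-TZVP. The blind forecast of 19.0 kcal/mol for the barrier in electronic energy with zero-point energy above the separated molecules at ωB97M-V/def2-TZVP//B3LYP-D3(BJ)/def2-SVP in the gas phase was 0.2 kcal/mol too high, which counts as a hit. The step as a whole comes to a reaction energy of -41.6 kcal/mol in electronic energy with zero-point energy between the separate, relaxed molecules of the two sides at ωB97M-V/def2-TZVP//B3LYP-D3(BJ)/def2-SVP in the gas phase.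

I go to the geometry next. The optimised saddle point has a C8-C6 distance of 2.15 Å at the transition state. The forecast of 2.15 Å for C8-C6 was exactly right, which counts as a hit. The second forming bond comes in with a C2-C1 distance of 2.35 Å. The forecast of 2.40 Å for C2-C1 was 0.05 Å too long, which counts as a hit. For comparison, the product has a C8-C6 distance of 1.53 Å at the product end of the path and a C2-C1 distance of 1.54 Å.

Lengths alone leave me short of a measure of progress, so I turn to the electrons. The bond orders are of Wiberg's kind, in the IAO basis and the charges are IAO charges, at B3LYP-D3(BJ)/def2-SVP. Partner A has given up 0.16 e of charge at the transition state, and partner B has taken up 0.16 e of charge at the transition state. Along the path the bonds change in one stage. The forming bonds carry a bond order of 0.40 for C8-C6 at the transition state and a bond order of 0.31 for C2-C1. The ring bond of partner B stands at a bond order of 1.39 for C6-C1.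

How far have the bonds come? C8-C6 has covered 40% of the way to its product bond order, and C2-C1 has covered 31% of the way to its product bond order. On average the two forming bonds stand at 36% of their change in bond order. The blind forecast that the transition state would be early holds: the transition state is early.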